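`[H]/N=[CH:4]\[CH:9](C)[C:3](N)=[O:7]`

Bonds to make and break here: C4-O7 forms and C4-C9 breaks, in `[H]/N=[CH:4]\[CH:9](C)[C:3](N)=[O:7]>>[H]/N=[CH:4]\[O:7]/[C:3](N)=[CH:9]/C`. A class here gathers steps in which the same bonds change; in this step a carbon-oxygen bond forms, a carbon-carbon bond breaks, a carbon-carbon single bond becomes a double bond and a carbon-oxygen double bond becomes a single bond; its fellow members are steps that start from one molecule, from two public data sets, recomputed here. Membership goes by the changing bonds and by which of them share an atom, not by what else the molecule bears; the largest member has 10 non-hydrogen atoms.

The reactant is a primary amide: its carbonyl carbon C3 carries an amino group and a double bond to O7. C3 is also bonded to C9, a carbon with one hydrogen, one methyl group and the link to C4. C4 is an imine carbon, with its own hydrogen and a double bond to a nitrogen that bears one hydrogen. In the reactant, O7 and C4 are joined through C3 and C9, with those two carbons lying between them. At the saddle point the reacting atoms C3, C9, C4 and O7 form a ring of four atoms. Alongside the two bonds named at the top, C3-C9 rises to a double bond and C3-O7 drops to a single bond. What is new in the product is an oxygen bridge and a carbon-carbon double bond: O7 links C3 to C4, C4 bears its hydrogen, the imine nitrogen and O7, C3 bears the amino group, O7 and the double bond to C9, and C9 bears its hydrogen and the methyl group beside that double bond.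

The two barriers are taken from the minimum at the reactant end of the path; one level serves throughout, B3LYP-D3(BJ)/def2-SVP in the gas phase, for geometries and harmonic frequencies too; in this class one molecule passes through the saddle point. No vibration is ever at rest; what all of them keep at absolute zero is the zero-point energy, and its change enters the barrier. In electronic energy the barrier is 61.4 kcal/mol, with zero-point energy 59.4 kcal/mol: this step's correction comes to -2.0 kcal/mol. 244 steps counted for the class: a median correction of -2.4 kcal/mol, four in five between -3.3 kcal/mol and -1.3 kcal/mol; this step's correction lies inside that range. With 2.4 kcal/mol taken off, the electronic barrier met the barrier with zero-point energy within 1.1 kcal/mol in at least four of five counted steps; the same serves for a further step of the class. For this step the median correction gives 59.0 kcal/mol, the computed barrier 59.4 kcal/mol: a gap of 0.4 kcal/mol, inside the margin.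

How often such an estimate holds was counted on some computed cases of the class; for further cases it may hold less often.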